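Two bonds have to be made and two broken in `[BH3-:9][NH3+:8].c1ccc(/[N:3]=[CH:5]/C2CC2)cc1>>[BH2:9][NH2:8].c1ccc([NH:3][CH2:5]C2CC2)cc1`, and the labels tell which: H8-N3 and H9-C5 form, H8-N8 and B9-H9 break. On the left of the arrow stand ammonia borane and an imine. In ammonia borane B9 carries three hydrogens, H9 among them, and N8 carries three, H8 among them, and the drawing puts a formal negative charge on B9 and a formal positive charge on N8. In the imine N3 carries a phenyl ring, C5 carries a cyclopropyl ring and one hydrogen, and a double bond joins the two atoms.

Follow the two hydrogens across the arrow. H9 leaves B9 and lands on C5, which then holds two hydrogens. H8 leaves N8 and lands on N3, which then holds one. With both of them on board, C5-N3 drops to a single bond, and the imine has become a secondary amine with a phenyl ring and a cyclopropylmethyl group on N3. On the other side of the ledger, B9 and N8 each keep two hydrogens, stay joined and lose their formal charges, giving aminoborane. The three-membered ring and the six-membered ring are drawn the same on both sides, so they are spectators in this scheme. For anyone who runs reductions, this is a transfer hydrogenation: the borane reagent hands over one hydrogen from each of its two heavy atoms, the imine takes up both across its double bond, and no hydrogen gas appears anywhere in the scheme. All of this is one step with one saddle point, so one barrier is the number to ask for.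

Energies are electronic, at B3LYP-D3(BJ)/def2-SVP; the barrier is counted from the complex of the two partners; each number in a solvent rests on single points at the gas-phase geometries and is set against the gas phase; 0.5 kcal/mol or less counts as about the same. The calculation gives this step a barrier of 13.6 kcal/mol in the gas phase. In acetonitrile the conductor-like model raises the barrier by 4.6 kcal/mol and SMD raises it by 5.7 kcal/mol. In toluene the conductor-like model raises the barrier by 2.6 kcal/mol and SMD raises it by 2.8 kcal/mol. In the conductor-like model the barrier comes out 2.0 kcal/mol higher in acetonitrile than in toluene. The charges are IAO charges. The named atoms are B9 and N8 of ammonia borane with their hydrogens H9 and H8, and N3 and C5 of the imine; at them H8-N3 and H9-C5 form, H8-N8 and B9-H9 break, and C5-N3 drops to a single bond. The named atoms bear about as much charge, whatever its sign, at the transition state as at the reactant end of the path. Of every 100 steps computed alike whose named atoms bear about as much charge, signs aside, at the transition state, acetonitrile in the conductor-like model lowers the barrier in 46, leaves it about the same in 36 and raises it in 18: this step is one of the 18 with the higher barrier; in SMD acetonitrile raises this step's barrier.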